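`FC(F)(F)[C:5](=[O:4])[O:9][CH2:2][CH2:8]C(F)(F)F>>FC(F)(F)[C:5]([OH:4])=[O:9].FC(F)(F)[CH:8]=[CH2:2]`

`CC(C)(C)[CH2:8][CH2:2][O:9][C:5](C(F)(F)F)=[O:4]>>CC(C)(C)[CH:8]=[CH2:2].FC(F)(F)[C:5](=[O:9])[OH:4]`

The two reactions shown share their class: either one, taken from left to right as drawn, is an ester pyrolysis (syn elimination of an acid from a carboxylic or carbonic ester).

The 3,3,3-trifluoropropyl member and the 3,3-dimethylbutyl member share the whole acid end: C5 bears a trifluoromethyl group, has a double bond to O4 and a single bond to O9, and O9 is joined to the methylene carbon C2, which is joined to C8, the carbon that holds H8. On the left-hand side of each reaction stands one ester molecule. On the right-hand side stand two molecules, trifluoroacetic acid and an alkene.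

The bond changes are the same in both members. H8-O4 is a new bond, while H8-C8 and C2-O9 are gone. C8-C2 rises to a double bond, the one in the alkene. O9-C5 rises to a double bond and C5-O4 drops to a single bond, which leaves O4 as the hydroxyl oxygen of the acid and O9 as its carbonyl oxygen.

The one group changed is the group on C8: a trifluoromethyl group in the 3,3,3-trifluoropropyl member, a tert-butyl group in the 3,3-dimethylbutyl member. On the left-hand side it stands directly on C8, an atom whose bonds change. On the right-hand side it stands on that same atom, now a carbon of the alkene double bond.

Two reaction energies within 1.0 kcal/mol of each other are too close to call; otherwise the more negative one is named as the lower; a reaction energy is, for both members, the difference between the separate, relaxed molecules of the two sides, left-hand side subtracted from right-hand side; reactants and products keep the structures optimised at B3LYP-D3(BJ)/def2-SVP, where their harmonic frequencies are computed as well; what is compared throughout is the reaction energy at B3LYP-D3(BJ)/def2-SVP in the gas phase; free energy is meant at 298.15 K, with each molecule as an ideal gas at 1 atm; both reactions split one molecule into two; the entropy gained with the new free motion enters only the free energy, with a minus sign.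

Taken in electronic energy, the reaction energy is 23.5 kcal/mol in the 3,3,3-trifluoropropyl member's case and 22.2 kcal/mol in the 3,3-dimethylbutyl member's, so that the 3,3-dimethylbutyl member lies 1.3 kcal/mol lower.

The 3,3,3-trifluoropropyl member's reaction energy in free energy amounts to 8.1 kcal/mol, the 3,3-dimethylbutyl member's to 7.0 kcal/mol; the difference comes to 1.1 kcal/mol, and the lower value belongs to the 3,3-dimethylbutyl member.

The difference, the 3,3-dimethylbutyl member's reaction energy less the 3,3,3-trifluoropropyl member's, is what a formal exchange would cost or give: the 3,3-dimethylbutyl member's reaction forwards together with the 3,3,3-trifluoropropyl member's backwards.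

From electronic energy to free energy, -15.4 kcal/mol is the shift of the 3,3,3-trifluoropropyl member's reaction energy and -15.2 kcal/mol that of the 3,3-dimethylbutyl member's; the difference reads -1.3 kcal/mol in electronic energy and -1.1 kcal/mol in free energy and so changes by 0.2 kcal/mol.

Within the class (156 counted pairs from 168 reactions), one reaction energy shifts by 14.8 kcal/mol and a pair's difference by 0.5 kcal/mol (median sizes); in eight pairs out of ten the difference changes by 1.0 kcal/mol at most; a lower member is named in electronic energy in 87 pairs; in free energy that member stays lower in 72, gives way in none, and the call is too close in 15; this pair was itself counted.

If a further pair from the class is to be judged, no correction is applied: the difference in electronic energy is taken over in free energy, and eight times out of ten that misses by 1.0 kcal/mol or less; the lower member stays the lower in 72 of 87 pairs that can be ranked; the 0.5 kcal/mol of a difference compares with 14.8 kcal/mol for a reaction energy on its own: at least double; what is measured is the change of the kind of energy, not the error of the harmonic treatment.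

This pair: a change of 0.2 kcal/mol in the difference, within the 1.0 kcal/mol that covers eight pairs in ten; and the 3,3-dimethylbutyl member keeps the lower reaction energy from electronic energy to free energy.

How often such an estimate holds was counted on some computed cases of the class; for further cases it may hold less often.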